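`c1c(N2CCN(CC2)C)c[cH:3][c:7](c1)[C:1](=[O:6])[N:4]([CH3:5])[c:8]1[cH:2]n2c(c(C)nc(C)c2)n1`

This molecule has three ring units. A five-membered ring and a six-membered ring, each holding two nitrogens, are fused along a shared carbon-nitrogen edge, and the six-membered half carries two methyl groups. A separate benzene ring sits at the other end of the molecule. Opposite its C7 corner, that ring carries a piperazine through one piperazine nitrogen, and the far nitrogen of the piperazine bears a methyl group. An amide links the benzene ring to the five-membered ring of the fused pair.

Here is the drawing: `c1c(N2CCN(CC2)C)c[cH:3][c:7](c1)[C:1](=[O:6])[N:4]([CH3:5])[c:8]1[cH:2]n2c(c(C)nc(C)c2)n1`.

The neural network potential OrbMol v2 yielded both geometries and energies. Start and end share one drawing, and all the interest lies in the motion between them. The motion is a turn around the bond from carbon to nitrogen in an N-aryl amide. On the carbonyl side, C1 holds O6 and the benzene ring through C7, with C3 one atom along that ring. On the nitrogen side, N4 holds the methyl carbon C5 and the fused pair through C8, with C2 one atom along the five-membered ring.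

The drawing leaves several things open. Which group on N4 faces O6 at each end? How far does C1-N4 stretch on the way over? Does N4 stay flat at the top? Do the two ring groups sit still, or do they move too? What does the whole trip cost, and do the two ends differ in energy?

The potential was built to copy ωB97M-V with def2-TZVPD. With that settled, let's go through the shape at the three points.

Before the turn C8 stands on the side of O6, and after the turn C5 does. Before the turn the torsion angle O6-C1-N4-C5 is about 160°, at the saddle point 71°, after the turn about 10°. Before the turn the torsion angle O6-C1-N4-C8 is about -10°, at the saddle point -67°, after the turn about -155°. At the transition state both groups on N4 lean toward O6, one on each face of the carbonyl plane.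

Bond lengths come next. C1-N4 runs from 1.38 Å through 1.45 Å at the transition state to 1.38 Å. C1-C7 moves from 1.49 Å before the turn to 1.47 Å at the saddle point and to 1.49 Å after the turn.

Now for the geometry around the amide nitrogen. At the saddle point the angle sum at N4 comes to about 345°; it is 360° before the turn and 358° after the turn.

The ring groups are the last part of the shape. The group joined through C8-N4 turns as well. At the saddle point the departure from flat about C8-N4 comes to about 25°; it is about 10° before the turn and about 55° after the turn. C1-C7 turns as well on the way. At the saddle point the tilt about C1-C7, counted from flat, comes to about 5°; it is about 35° before the turn and about 30° after the turn.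

The zero is the first minimum, with gas-phase electronic energy. The path from start to saddle point carries a 10.5 kcal/mol barrier. The path started from a single initial conformer. The end minus the start is 0.6 kcal/mol, too little to call one the lower. Only one of the two ways over the top was computed.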